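Look at these structures with the forecaster: `O=C(Oc1ccc(cc1OC(C)=O)/[CH:2]=[CH:6]/[C:7](CCc1cc(ccc1)Cl)=O)C.C(C[S-:1])O>>c1c(cccc1Cl)CC/[C:7]([O-])=[CH:6]\[C@@H:2]([S:1]CCO)c1cc(OC(=O)C)c(cc1)OC(C)=O`. What comes to mind? The forecaster thought that a soft sulfur anion and a soft enone were a well-matched pair, and it reasoned that the intrinsic barrier should be small.

Now read the labels with care. In the substrate, C2 carries the aryl ring with its two acetoxy groups, C6 joins C2 to C7, and C7 is the carbonyl carbon. Between the two sides, C2-S1 forms, C2-C6 drops to a single bond, C6-C7 becomes double, and the carbonyl bond from C7 to oxygen drops to a single bond.

What could push the barrier up? The forecaster argued that the charge on the small thiolate would be poorly stabilised in the gas phase. It reasoned that the hydroxyl group could fold back onto sulfur and make the reference minimum deep, and it expected that to raise the barrier counted from there. The forecaster thought that attack at C2 would destroy the conjugation between the ring and the enone, and that this should raise the barrier as well. What might pull the other way? The forecaster thought the two acetoxy groups would help the acceptor a little. The forecaster concluded with one figure for the barrier.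

And the forming bond? The forecaster assumed that addition would be mildly exothermic or close to thermoneutral in the gas phase. It reasoned that C2-S1 should then be clearly longer than its final length at the saddle point.

Now to the calculation. The drawing shows a conjugate addition of a thiolate to an unsaturated carbonyl compound. Both energies and geometries were taken from OrbMol v2 (a neural network potential). The potential aims to copy ωB97M-V/def2-TZVPD. Geometries and energies both include a correction from a small network taught on related steps at the potential's target DFT level. Values are gas-phase electronic energy, counted from the two partners' complex.

How high is the climb, then? The calculation shows a barrier of 8.4 kcal/mol, and the blind guess of 9.0 kcal/mol for the barrier lay 0.6 kcal/mol too high. For the step as a whole you get an energy change of 7.3 kcal/mol between the path's two minima. At this level, and counted from the complex, the step is uphill, so the guess of a mildly exothermic or near-thermoneutral addition lay too low. The barrier starts from one conformer and arrangement of the partners, and a lower one may exist.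

Turn to the bonds. GFN2-xTB provided charges and Wiberg bond orders. How far have they come at the transition state? The calculation gives C2-S1 with a bond order of 0.43 at the transition state, C2-C6 with a bond order of 1.39 and C6-C7 with a bond order of 1.26.

Last, take the bond that forms. You find C2-S1 measuring 1.96 Å at the end of the path. Set beside that stands C2-S1 at 2.29 Å in the transition structure, and the guess of 2.40 Å for C2-S1 turned out 0.11 Å too long. The drawing leaves out a hydrogen bond from a hydroxyl hydrogen to S1, present at all three points. In one direction, forward or back, the barrier is near the error of the method. The saddle point lies below the separated partners.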